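How far have the two new bonds come at the top of the climb, and what does that top cost?

I start from the drawing: `C1CC1[N+:6](=[CH2:4])[O-:3].CO/[CH:9]=[CH:1]/C>>CO[C@@H:9]1[O:3][N:6](C2CC2)[CH2:4][C@H:1]1C`. The step drawn here, read from left to right, is a 1,3-dipolar cycloaddition of a nitrone to an alkene. Partner A is `[CH2:4]=[N+:6]([O-:3])C1CC1`, which bears O3, C4 and N6, and partner B is `C/[CH:1]=[CH:9]/OC`, which bears C1 and C9.

I read partner A. O3 carries the negative formal charge and N6 the positive one. C4 is a methylene end, double-bonded to N6. A three-membered carbon ring stands on N6. Now partner B. C9 carries the methoxy group and C1 carries the methyl group.

Which atoms must join? The drawing says it. C4-C1 forms and O3-C9 forms. Those are the two new bonds. C4-N6 drops to a single bond, and C1-C9 drops to a single bond. The product ring holds five atoms: O3, N6, C4, C1 and C9.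

I go to the transition state. The reacting atoms form a ring of five atoms there, and the shape is exo. Endo and exo go by the alkene's methyl group here, and not by its ether group. How long are the new contacts? The optimised structure has 2.10 Å for C4-C1 and 2.25 Å for O3-C9 at the transition state. Where must they end up? The product has a C4-C1 distance of 1.54 Å at the product end of the path and an O3-C9 distance of 1.43 Å.

How far has each bond come? Bond orders are Wiberg bond orders in the IAO basis and charges are IAO charges, at B3LYP-D3(BJ)/def2-SVP. In the calculation I find C4-C1 with a bond order of 0.43 at the transition state and O3-C9 with a bond order of 0.28. C4-C1 stands at 44% of its change in bond order, and O3-C9 stands at 30% of its change in bond order. And the bonds of the old framework? Here I read C4-N6 with a bond order of 1.35, C1-C9 with a bond order of 1.43 and N6-O3 with a bond order of 1.19. Where does this point lie between the two ends? On average the two forming bonds stand at 37% of their change in bond order. This is an early transition state.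

Which partner gives electrons on the way up? Partner B has given up 0.10 e of charge at the transition state, and partner A has taken up 0.10 e of charge at the transition state.

Now the energy. What follows is electronic energy at ωB97M-V/def2-TZVP on geometries from B3LYP-D3(BJ)/def2-SVP in the gas phase, with each barrier counted from the separated molecules, wherever nothing else is named. How high is the top? The calculation gives a 14.5 kcal/mol barrier at ωB97M-V/def2-TZVP//B3LYP-D3(BJ)/def2-SVP in the gas phase, in electronic energy, above the separated molecules.

Each partner has to bend into its transition-state shape. What does that cost? The electronic distortion energy of partner A at B3LYP-D3(BJ)/def2-SVP in the gas phase, 15.7 kcal/mol, is larger than that of partner B, 12.9 kcal/mol. And what comes from the contact between the bent partners? The 15.7 kcal/mol of electronic energy to distort partner A, the 12.9 kcal/mol of electronic energy to distort partner B and the electronic interaction energy of -20.4 kcal/mol between them add up to the barrier of 8.2 kcal/mol in electronic energy above the separated molecules at B3LYP-D3(BJ)/def2-SVP in the gas phase.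

One question stays open. Where does the step end? The path closes at a reaction energy of -40.4 kcal/mol at ωB97M-V/def2-TZVP//B3LYP-D3(BJ)/def2-SVP in the gas phase, in electronic energy, between the separate, relaxed molecules of the two sides.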